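In `C[C@H:6](c1ccc([N+](=O)[O-])cc1)/[CH:7]=[CH:1]\[CH:3]=[CH2:9]` the saturated carbon C6 bears four groups: H6, a methyl group, a para-nitrophenyl ring and the alkene carbon C7. C7 is doubly bonded to C1, C1 is singly bonded to C3, and C3 is doubly bonded to the methylene end C9, so C6 hangs on one terminus of a conjugated diene. The nitro group stands para to C6 on the ring, and none of its bonds appears among those that change. The second starting structure, `C[C@@H:6](c1ccc([N+](=O)[O-])cc1)/[CH:7]=[CH:1]\[CH:3]=[CH2:9]`, has the same connectivity and the opposite configuration at C6. The two structures are mirror images, and either enantiomer can take either path described below.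

One reaction is open to both, drawn for the first as `C[C@H:6](c1ccc([N+](=O)[O-])cc1)/[CH:7]=[CH:1]\[CH:3]=[CH2:9]>>C/[C:6](c1ccc([N+](=O)[O-])cc1)=[CH:7]/[CH:1]=[CH:3]\[CH3:9]`. H6-C6 breaks and H6-C9 forms, with H6 moving from one end of the five-carbon chain C6, C7, C1, C3, C9 to the other. In the same step, C6-C7 rises to a double bond, C1-C3 rises to a double bond, C7-C1 drops to a single bond and C3-C9 drops to a single bond. The paths differ by name and by product: the ZZ-alkenes path ends at `[CH3:9]/[CH:3]=[CH:1]\[CH:7]=[C:6](\C)c1ccc([N+](=O)[O-])cc1`, the EZ-alkenes path at `[CH3:9]/[CH:3]=[CH:1]\[CH:7]=[C:6](/C)c1ccc([N+](=O)[O-])cc1`. In both products C9 is now a methyl group and C6 carries the original methyl group and the ring. The two products differ in which of these two groups stands cis to C1 across C6-C7.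

The forecaster reasoned that the two groups left on C6 would be forced into distinct positions at the transition state, outward and inward. It reasoned that the inward group would become the one cis to C1 in the product. The forecaster inferred that the ZZ-alkenes path would force the nitrophenyl ring inward, and that the EZ-alkenes path would place the methyl group there. The forecaster judged that an inward ring would have to twist out of the plane and would lose its conjugation with C6. It thought that an outward ring would stay coplanar and that the small methyl group would tolerate the inward position. The forecaster expected that the EZ-alkenes path would have the lower barrier.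

Unless something else is named, an energy here is an electronic energy at ωB97M-V/def2-TZVP on geometries from B3LYP-D3(BJ)/def2-SVP in the gas phase and a barrier is counted from the reactant at its lowest located minimum. On the two barriers: the blind forecast that the EZ-alkenes path would have the lower barrier does not hold: the barrier in electronic energy above the reactant at its lowest located minimum at ωB97M-V/def2-TZVP//B3LYP-D3(BJ)/def2-SVP in the gas phase on the EZ-alkenes path, 37.0 kcal/mol, and that on the ZZ-alkenes path, 37.9 kcal/mol, are about the same.

The next question is where H6 stands at each saddle point. The bond orders are of Wiberg's kind, in the IAO basis, at B3LYP-D3(BJ)/def2-SVP. On the EZ-alkenes path, H6 bridges C6 and C9, and H6-C9 at the EZ-alkenes transition state, 1.43 Å, and H6-C6, 1.43 Å, are about the same. At the EZ-alkenes transition state, H6-C6 and H6-C9 are about equally far along. At the saddle point of the ZZ-alkenes path, H6 again bridges the two carbons, and H6-C9 at the ZZ-alkenes transition state, 1.44 Å, and H6-C6, 1.45 Å, are about the same. The transition state is central in both paths. Set side by side, the two paths are about the same in the H6-C9 distance, the H6-C6 distance, the share of its change in bond order that H6-C9 has made and the share of its change in bond order that H6-C6 has made, all at the transition state.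

For the gap between the two saddle points, the barrier in electronic energy above the reactant at its lowest located minimum at ωB97M-V/def2-TZVP//B3LYP-D3(BJ)/def2-SVP in the gas phase of the ZZ-alkenes path and that of the EZ-alkenes path lie 0.9 kcal/mol apart, which counts as about the same. The EZ-alkenes path and the ZZ-alkenes path lie too close to name a winner. From reactant to product, the reaction energy in electronic energy between the reactant and the product, each at its lowest located minimum at ωB97M-V/def2-TZVP//B3LYP-D3(BJ)/def2-SVP in the gas phase on the EZ-alkenes path, -4.7 kcal/mol, and that on the ZZ-alkenes path, -4.6 kcal/mol, are about the same. A second pair of barriers stands beside these: the barrier in electronic energy above the reactant at its lowest located minimum at B3LYP-D3(BJ)/def2-SVP in the gas phase on the EZ-alkenes path, 32.3 kcal/mol, and that on the ZZ-alkenes path, 33.1 kcal/mol, are about the same.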